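What sits on the reacting atoms? You can read it off the reaction as drawn: `CC[C:4](C)=[C:1]=O.CCC[CH:8]=[O:5]>>CCC[C@H:8]1[C@:4](C)(CC)[C:1](=O)[O:5]1`. The step drawn here, read from left to right, is a [2+2] cycloaddition of a ketene with a carbonyl compound to a beta-lactone.

Start on the left with the ketene, `CC[C:4](C)=[C:1]=O`. C4 carries a methyl group and an ethyl group, and it is double-bonded to C1, which is in turn double-bonded to an oxygen. Its partner is the aldehyde butanal, `CCC[CH:8]=[O:5]`. Here C8 carries one hydrogen and a propyl chain, and it is double-bonded to O5. And what do you find on the right-hand side? One molecule, `CCC[C@@H:8]1[O:5][C:1](=O)[C@@:4]1(C)CC`, built on a four-membered ring. Read round that ring and you meet C1, C4, C8 and O5. Which bonds are new? C4-C8 forms between the two carbons that carry the alkyl groups, and C1-O5 forms between the ketene's carbonyl carbon and the aldehyde oxygen. What is gone? No bond is lost outright: C4-C1 drops to a single bond, and C8-O5 drops to a single bond. In the product, C1 is a carbonyl carbon inside the ring, and the drawing gives C4 and C8 each a defined configuration.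

Only the level of the energy changes: the geometries are those of B3LYP-D3(BJ)/def2-SVP; the energies are electronic, in the gas phase; by reaction energy is meant the difference between the separate, relaxed molecules of the two sides. From B3LYP-D3(BJ)/def2-SVP to B3LYP-D3(BJ)/def2-TZVP this step's reaction energy goes from -34.3 kcal/mol to -28.1 kcal/mol: a shift of +6.2 kcal/mol. In this class, with 383 steps counted, shifts run from +5.4 kcal/mol to +7.4 kcal/mol in eight cases of ten, with a median of +6.3 kcal/mol; this step is among those counted and lies inside that span. As to a further step of the class, the class's rule gives its reaction energy at B3LYP-D3(BJ)/def2-TZVP as the one at B3LYP-D3(BJ)/def2-SVP plus 6.3 kcal/mol; the margin is 1.1 kcal/mol (how far the span above reaches from its median); the margin tells how well the one level can stand in for the other in this class, not how accurate either is. On this step: -34.3 kcal/mol plus 6.3 kcal/mol gives -28.0 kcal/mol, against -28.1 kcal/mol at B3LYP-D3(BJ)/def2-TZVP; the difference, 0.1 kcal/mol, is inside the margin. On the same geometries the more reliable ωB97M-V/def2-TZVP gives this step a reaction energy of -35.8 kcal/mol.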